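A: The problem as set. Given `N[N:2](N)[C@H:5](N)[CH2:7][NH2:1]>>N[N:2](N)[CH2:7][CH:5](N)[NH2:1]`, how high is the barrier, and which of the two forming bonds, C7-N2 or C5-N1, stands further along at the transition state? The convention comes with it. The level is B3LYP-D3(BJ)/def2-SVP in the gas phase and the energies are given in electronic energy, unless something else is named; a barrier is counted from the minimum at the reactant end of the path.

B: Read the structures for me.

A: The amino nitrogen N1 sits on C7 and the nitrogen N2, which carries two amino groups, sits on C5. In the product they have changed places. C5-N2 and C7-N1 break, C5-N1 and C7-N2 form. The reacting atoms make a ring of four atoms at the transition state.

B: What would one expect without a calculation?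

A: The forecaster pictured a double migration with both nitrogens bridging the two carbons at once. It reasoned that the old bonds would be weakened before the new ones pay back, and that lone-pair repulsion between the bridging nitrogens would add to the cost. The forecaster thought that the lone pairs of the migrating nitrogens and the spectator amino group on C5 should soften this, so the barrier should stay short of a bond dissociation. For the geometry, N2 was expected to be almost equidistant from C5 and C7, with the forming contact expected to be slightly the longer one.

B: And the climb?

A: The optimised path has a 94.1 kcal/mol barrier in electronic energy above the minimum at the reactant end of the path at B3LYP-D3(BJ)/def2-SVP in the gas phase. The blind forecast of 52.0 kcal/mol for the barrier in electronic energy above the minimum at the reactant end of the path at B3LYP-D3(BJ)/def2-SVP in the gas phase came out 42.1 kcal/mol too low.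

B: Now the position of N2.

A: At the saddle point C7-N2 at the transition state, 2.11 Å, is shorter than C5-N2, 2.60 Å. On the forming side, the blind forecast of 2.10 Å for C7-N2 at the transition state came out 0.01 Å too short, which counts as a hit. The forecast of 2.02 Å for C5-N2 came out 0.58 Å too short.

B: How far have the bonds changed?

A: A convention is needed here: charges are IAO charges and bond orders are Wiberg bond orders in the IAO basis. For the breaking pair, C5-N2 has made 94% of its change in bond order at the transition state, and C7-N1 has made 57% of its change in bond order. For the forming pair, the bond order of C5-N1 at the transition state, 0.32, and that of C7-N2, 0.33, are about the same.

B: Which motion carries the system over the top?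

A: In the computed mode, of the stretching of the four forming and breaking bonds in the imaginary mode, C7-N1 makes up 46%, and of the stretching of the four forming and breaking bonds in the imaginary mode, C7-N2 makes up 43%.

The answer: a barrier of 94.1 kcal/mol in electronic energy above the minimum at the reactant end of the path at B3LYP-D3(BJ)/def2-SVP in the gas phase; C7-N2 and C5-N1 equally far along at the transition state. For steps much like this one the more reliable ωB97M-V/def2-TZVP puts the barrier about 6 kcal/mol higher than B3LYP-D3(BJ)/def2-SVP does, which would make it about 100 kcal/mol for this step.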